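Take the ring of five atoms in which the bonds change, and read it off the drawing: `Br[C:5]#[N+:4][O-:3].CN(C)[C:8]#[N:2]>>CN(C)[c:8]1[o:3][n:4][c:5](Br)[n:2]1`.

The step drawn here, read from left to right, is a 1,3-dipolar cycloaddition of a nitrile oxide to a cyano group.

What are you looking at on the left? Two molecules. One is the nitrile oxide, a chain of three atoms, C5, N4 and O3, with a formal plus charge on N4 and a formal minus charge on O3. The other holds the cyano group, C8 and N2. And on the right? One molecule, an oxadiazole, a five-membered ring with no formal charges. Which bonds are new? C5-N2 forms, and O3-C8 forms, and these two bonds close the ring. What is gone? No two atoms part company here: C5-N4 and N2-C8, each a triple bond on the left, drop to double bonds in the ring as you draw it. What sits at the reacting atoms? You will find a bromine on C5 and a dimethylamino group on C8.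

Energies, geometries and harmonic frequencies alike come from B3LYP-D3(BJ)/def2-SVP, gas phase; in this class two molecules become one; a reaction energy here is the product side's energy less the reactant side's, taken between the separate, relaxed molecules of the two sides; 298.15 K, every species an ideal gas at 1 atm. The correction of this step is +16.5 kcal/mol: its reaction energy is -70.5 kcal/mol in electronic energy and -54.0 kcal/mol in free energy. Two molecules end as one, so free motion has turned into vibration: the entropy term alone comes to +14.1 kcal/mol; beside the entropy term stands +2.4 kcal/mol of zero-point energy and thermal enthalpy. Over 22,021 computed steps of every class in which two molecules become one (up to 28 non-hydrogen atoms), +18.1 kcal/mol is the median correction, and from +16.1 kcal/mol to +19.7 kcal/mol lie four in five; a step of an unknown class can go by this: add 18.1 kcal/mol to its electronic reaction energy, give or take 2.0 kcal/mol. That count is mostly of cycloadditions, though, and a whole class of any kind can lie outside its margin, often at about 15 kcal/mol. Narrowed to this class (66 counted steps) the median correction is +17.4 kcal/mol and four in five fall between +16.2 kcal/mol and +18.4 kcal/mol; this step's own correction lies inside that range. To estimate the reaction energy in free energy of a further step of this class, add 17.4 kcal/mol to its electronic reaction energy and allow 1.2 kcal/mol, as far as that range reaches from the median; a margin here is on the correction alone, not on the reaction energy's own accuracy. For this step the count of molecules alone leads to -52.4 kcal/mol, the calculation to -54.0 kcal/mol: a gap of 1.6 kcal/mol, inside the count's margin of 2.0 kcal/mol. By the class's rule the estimate is -70.5 kcal/mol plus 17.4 kcal/mol, or -53.1 kcal/mol: a gap of 0.9 kcal/mol to the computed -54.0 kcal/mol, inside that rule's margin of 1.2 kcal/mol; here the class's rule comes nearer.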